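`C/[CH:6]=[CH:2]/[CH:3]=[CH2:5].N#C/[CH:4]=[CH:1]/C#N`

What does trading the methyl group on C6 for a fluoro group do to the barrier of this ring closure, and what does it do to the transition state? Note to self, the structures: the dienes `C=C/C=C/C` and `C=C/C=C/F` each meet `N#C/C=C/C#N`, and the two reactions differ in that one group and in nothing else. With labels, the fluoro case runs `F/[CH:6]=[CH:2]/[CH:3]=[CH2:5].N#C/[CH:4]=[CH:1]/C#N>>N#C[C@@H:4]1[CH2:5][CH:3]=[CH:2][C@@H:6](F)[C@H:1]1C#N`. Reading the drawing: the chain of four carbons goes C6, C2, C3, C5, with the varied group on C6 at one end and a plain methylene end at C5. C4 and C1 are the two alkene carbons of the partner, each with a cyano group. Two bonds form, C5-C4 and C6-C1, and a ring of six atoms closes. So the varied group sits directly on an atom that gains a bond.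

Open questions. How high is the barrier in each member? What does the new bond at C6 look like in each transition state? And what about the new bond at the other end of the chain?

Convention for these notes: what follows is electronic energy at ωB97M-V/def2-TZVP on geometries from B3LYP-D3(BJ)/def2-SVP in the gas phase wherever nothing else is named, with each barrier counted from the separated molecules. On the barrier itself, going from the methyl member to the fluoro member raises the barrier in electronic energy above the separated molecules at ωB97M-V/def2-TZVP//B3LYP-D3(BJ)/def2-SVP in the gas phase by 1.9 kcal/mol, from 14.8 kcal/mol to 16.7 kcal/mol.

Now the transition states. For all talk of progress below, the bond orders are of Wiberg's kind, in the IAO basis, at B3LYP-D3(BJ)/def2-SVP. C6 carries the group, and C6-C1 is the bond to look at now. The optimised saddle points give C6-C1 at 2.28 Å at the transition state of the methyl member, against C6-C1 at 2.25 Å at the transition state of the fluoro member.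

Next, the other new bond, set beside C6-C1 within each member. C5-C4 at the transition state of the methyl member, 2.24 Å, is shorter than C6-C1, 2.28 Å. Distance is one measure of progress, and how far each bond has come is another: C5-C4 and C6-C1 are about equally far along at the transition state of the methyl member. Turning to the other member, C5-C4 at the transition state of the fluoro member, 2.25 Å, and C6-C1, 2.25 Å, are about the same, and C5-C4 and C6-C1 are about equally far along at the transition state of the fluoro member. Across the pair, the two members are about the same in the C5-C4 distance, the share of its change in bond order that C5-C4 has made and the share of its change in bond order that C6-C1 has made, all at the transition state.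

Where on the path does the saddle point sit? In the calculation, the transition state is early in both members.

And where does the step end? The reaction energy in electronic energy between the separate, relaxed molecules of the two sides at ωB97M-V/def2-TZVP//B3LYP-D3(BJ)/def2-SVP in the gas phase for the methyl member, -48.3 kcal/mol, and that for the fluoro member, -47.4 kcal/mol, are about the same.

One more look at the barrier, with the energies from the geometry optimisation itself: the barrier in electronic energy above the separated molecules at B3LYP-D3(BJ)/def2-SVP in the gas phase for the methyl member, 9.5 kcal/mol, is lower than that for the fluoro member, 11.1 kcal/mol.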